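`C=[C:9]1[N:5]=[N:4][CH:2]=[C:8]1C`

What has to be known about a ring opening, once the drawing has said all it can? Start with the ring of five atoms in which the bonds change: C9, N5, N4, C2 and C8. In the reactant `C=[C:9]1[N:5]=[N:4][CH:2]=[C:8]1C` these five atoms are the ring itself. C9 carries a methylene group outside the ring, C8 carries a methyl group, C2 carries a hydrogen, and the two nitrogens sit side by side and are joined by a double bond. In the product `C=[C:9]=[C:8](C)[CH:2]=[N+:4]=[N-:5]` there is no ring. C9 has become the middle carbon of an allene, and N4 and N5 are the two nitrogens of a diazo group on C2, with a formal positive charge on N4 and a formal negative charge on N5.

The drawings settle one thing plainly. C9-N5 breaks. Along with that, C9-C8 and C2-N4 rise to double bonds and C8-C2 drops to a single bond. No atom leaves and none arrives, so the product is an isomer of the reactant.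

The drawings leave the rest open. How long is the breaking bond at a given place on the path? How high does the energy stand there? Where on the path does the transition state lie? How high is the barrier?

Two conventions come before any number. On bonding, the bond orders are of Wiberg's kind, in the IAO basis. On energies, the level is B3LYP-D3(BJ)/def2-SVP in the gas phase and the energies are given in electronic energy, unless something else is named; a barrier is counted from the minimum at the reactant end of the path.

The bond to watch is the one that opens the ring, and a place near the middle of the path is a fair place to ask what is left of it. The calculation gives this much: 50% into the stretch of the path in which the bonds change, the electronic energy at B3LYP-D3(BJ)/def2-SVP in the gas phase stands at 40.4 kcal/mol above the minimum at the reactant end of the path; C9-N5 is 2.06 Å long (bond order 0.57). As a cross-check on the bond alone, C9-N5 is half changed at 51% of the stretch of the path in which the bonds change.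

Is that middle point already the top? The next thing to know is the position of the saddle point. According to the calculation, the transition state lies at 67% of that stretch. By the calculation's own measure of progress, judged by how far the bond changes have come, the transition state is late.

Now the height can be asked for. The path's own level yields a barrier of 44.3 kcal/mol in electronic energy above the minimum at the reactant end of the path at B3LYP-D3(BJ)/def2-SVP in the gas phase. A sceptic wants a second opinion on the same geometries, and the calculation supplies a barrier of 50.8 kcal/mol in electronic energy above the minimum at the reactant end of the path at ωB97M-V/def2-TZVP//B3LYP-D3(BJ)/def2-SVP in the gas phase.

Does the path hold a pause or a second event? On this the calculation says that the path runs in one stage.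

What remains is the far end of the stretch, where the question is what separates C9 and N5 and where the energy stands. The calculation finds that 100% into the stretch of the path in which the bonds change, the electronic energy at B3LYP-D3(BJ)/def2-SVP in the gas phase stands at 37.5 kcal/mol above the minimum at the reactant end of the path; C9-N5 is 2.60 Å long (bond order 0.12).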